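How high is the barrier to turning this amide about its carbonyl carbon and nitrogen? We turn to the drawing.

`[cH:8]1[c:4]([C:5](=[O:6])[NH:7][c:3]2[c:1](F)cccc2F)[nH]cc1C(c1c(F)cccc1)=O`

We see a five-membered pyrrole ring with its amide at C4, next to the ring nitrogen, and a benzoyl group with one ortho fluorine on the ring carbon next to C8. C5 carries O6 and N7, and N7 carries H7 and, through C3, a benzene ring with fluorines on both carbons next to C3. The moving part is C5-N7. No bond forms or breaks: this is a rotation around the bond from carbon to nitrogen of an N-aryl amide. At the start C3 stands on the side of O6, and at the end H7 does. Coordinates and energies were taken from the neural network potential OrbMol v2.

The forecast came first, from a forecaster who had the drawing, the kind of step and a note on the starting form, and no number. The forecaster took the start for the usual favoured arrangement of a secondary amide, probably helped by a weak contact between H7 and the ortho fluorines, and placed the end somewhat higher, with the aryl ring on the side of the pyrrole. Rotation, the forecaster reasoned, broke the donation of the N7 lone pair into the carbonyl, a costly loss in a simple alkyl amide. Here the aryl ring drew on that lone pair, though the ortho fluorines twisted the ring and left its conjugation partial, and their inductive pull made N7 a poorer donor and favoured a pyramidal nitrogen at the saddle point. The electron-rich pyrrole at C4 donated into C5 and competed with N7, an effect partly offset by the acyl group on that ring, and crowding in the start promised a little relief at the saddle point. The forecaster therefore settled on a barrier well below the alkyl amide cost, with N7 pyramidal and C5-N7 essentially a single bond at the saddle point.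

Now we turn to the calculation. The measure is gas-phase electronic energy, from the starting minimum, unless noted. We find a climb of 7.4 kcal/mol in electronic energy to the saddle point. The path began from one starting conformer. We then read 7.7 kcal/mol as the free energy of activation at 298 K and one atmosphere (low modes treated after Grimme). The guess of 16.0 kcal/mol for the barrier in electronic energy lay 8.6 kcal/mol too high. OrbMol v2 was fitted to ωB97M-V with def2-TZVPD. We add a barrier of 6.4 kcal/mol in electronic energy for the way back. Counted from the start, the final form is 1.0 kcal/mol higher in electronic energy. In free energy at 298 K the end lies at 0.8 kcal/mol against the start.

Next we follow the geometry. C5-N7 is 1.40 Å at the start, 1.46 Å in the transition structure and 1.39 Å at the end. For the axis at the transition state the guess stood at 1.43 Å, 0.03 Å too short. The sum of the three bond angles at N7 is 350° at the start, about 335° at the transition state and 358° at the end. The dihedral angle O6-C5-N7-H7 reads 47° in the transition state, against about 145° at the start and about 5° at the end. At the saddle point the torsion O6-C5-N7-C3 comes to -76°; it is about 0° at the start and about -160° at the end. At the transition state C3 and H7 straddle the carbonyl plane and lean toward O6. N7-C3 turns as well on the way. At the transition state the twist about N7-C3 (zero when flat) comes to about 45°; it is about 60° at the start and about 45° at the end. C5-C4 turns as well on the way. The tilt about C5-C4, counted from flat, goes from about 25° at the start to about 5° at the transition state and to about 20° at the end. Only one of the two paths over the top was followed.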